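`CC[C:6]1=[C:4](OC)[CH2:3][O:1][C:7](=O)[CH2:9]1`

An ethyl group sits on C6 and a methoxy group on C4, the two carbons of the ring double bond in the reactant of `CC[C:6]1=[C:4](OC)[CH2:3][O:1][C:7](=O)[CH2:9]1>>CC[C:6]([C:4](OC)=[CH2:3])=[CH2:9].O=[C:7]=[O:1]`. The step drawn here, read from left to right, is a retro-hetero-Diels-Alder loss of carbon dioxide from a 3,6-dihydro-2-pyranone to a diene.

What else does the reactant hold? `CC[C:6]1=[C:4](OC)[CH2:3][O:1][C:7](=O)[CH2:9]1` is a six-membered ring made up of C6, C4, C3, O1, C7 and C9. C3 and C9 are methylene carbons, each bearing two hydrogens. C3 links C4 to the ring oxygen O1, and C9 links C6 to C7. C7 is a carbonyl carbon with one oxygen outside the ring and O1 inside it, so the ring contains an ester group.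

Which bonds are lost? Two bonds break, C9-C7 and C3-O1. The first joins a methylene carbon to the carbonyl carbon, and the second joins the other methylene carbon to the ring oxygen. Between them they cut the ring in two places. No bond forms between atoms that were unbonded in the reactant, and no hydrogen moves.

What becomes of the bonds that remain? C9-C6 rises to a double bond, and C4-C3 rises to a double bond. C6-C4, the ring double bond of the reactant, drops to a single bond. O1-C7 rises to a double bond.

What is new in the products? Neither has a ring. The diene `[CH2:9]=[C:6](CC)[C:4](=[CH2:3])OC` has methylene ends at C9 and C3, with the ethyl group still on C6 and the methoxy group still on C4. In `O=[C:7]=[O:1]`, C7 bears two double bonds to oxygen.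

Geometries from B3LYP-D3(BJ)/def2-SVP; on them electronic energies in the gas phase, barriers from the reactant at its lowest located minimum. This step's barrier is 36.4 kcal/mol at B3LYP-D3(BJ)/def2-SVP and 34.1 kcal/mol at B3LYP-D3(BJ)/def2-TZVP: it moves by -2.3 kcal/mol. Its class, 476 steps computed alike, has a median of -2.9 kcal/mol for that change, with eight of ten from -3.5 kcal/mol to -2.3 kcal/mol: this step lies at the upper edge of that span. The barrier at B3LYP-D3(BJ)/def2-SVP with the class's median added came within 0.6 kcal/mol of the barrier at B3LYP-D3(BJ)/def2-TZVP in eight of ten or more of these steps: allow for as much on a next step of the class. Held against this step: the sum, 33.5 kcal/mol, lies 0.6 kcal/mol from the barrier at B3LYP-D3(BJ)/def2-TZVP, 34.1 kcal/mol: inside the allowance.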